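`CO[C:5]1=[CH:1][CH:9]=[CH:8]C1.O=C[CH:4]=[CH2:7]`

Let us start with the bonds on the board. Two new bonds have to form: C5-C7 forms and C8-C4 forms. C5 and C8 are the two ends of the diene unit in `CO[C:5]1=[CH:1][CH:9]=[CH:8]C1`; C5 is the carbon that bears the methoxy group. C7 is the methylene end of `O=C[CH:4]=[CH2:7]`, and C4 is the carbon next to the aldehyde group. Inside the diene, C5-C1 drops to a single bond and C9-C8 drops to a single bond, while C1-C9 rises to a double bond. In the other partner, C7-C4 drops to a single bond. What comes out is the bicyclic aldehyde `CO[C@]12C=C[C@H](C1)[C@H](C=O)C2`.

At the saddle point the reacting atoms form a ring of six atoms, and the arrangement we have is exo, with the enal s-cis.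

Now we want energies, and we fix the convention once: the level is B3LYP-D3(BJ)/def2-SVP in the gas phase and the energies are given in electronic energy, unless something else is named; a barrier is counted from the separated molecules. The saddle point and the minima on both sides are optimised there; every other level is a single point on those structures. How high is the barrier at the geometry's own level? We get an 8.2 kcal/mol barrier in electronic energy above the separated molecules at B3LYP-D3(BJ)/def2-SVP in the gas phase.

What do the other levels say of this same saddle point? We take them name by name. One basis set gives a 10.1 kcal/mol barrier in electronic energy above the separated molecules at M06-2X/6-31G(d)//B3LYP-D3(BJ)/def2-SVP in the gas phase. Beside it we write a 12.1 kcal/mol barrier in electronic energy above the separated molecules at M06-2X/6-311+G(d,p)//B3LYP-D3(BJ)/def2-SVP in the gas phase. Next on the board comes an 8.8 kcal/mol barrier in electronic energy above the separated molecules at PBE0-D3(BJ)/def2-TZVP//B3LYP-D3(BJ)/def2-SVP in the gas phase. Then we have a 12.3 kcal/mol barrier in electronic energy above the separated molecules at ωB97X-D/def2-SVP//B3LYP-D3(BJ)/def2-SVP in the gas phase. The remaining entry is a 14.5 kcal/mol barrier in electronic energy above the separated molecules at ωB97M-V/def2-TZVP//B3LYP-D3(BJ)/def2-SVP in the gas phase.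

The reaction energies get their own corner of the board. The geometry's own level has a -22.6 kcal/mol reaction energy in electronic energy between the separate, relaxed molecules of the two sides at B3LYP-D3(BJ)/def2-SVP in the gas phase. In the same order as above, we write a -29.4 kcal/mol reaction energy in electronic energy between the separate, relaxed molecules of the two sides at M06-2X/6-31G(d)//B3LYP-D3(BJ)/def2-SVP in the gas phase. Then comes a -25.5 kcal/mol reaction energy in electronic energy between the separate, relaxed molecules of the two sides at M06-2X/6-311+G(d,p)//B3LYP-D3(BJ)/def2-SVP in the gas phase. After that we note a -27.1 kcal/mol reaction energy in electronic energy between the separate, relaxed molecules of the two sides at PBE0-D3(BJ)/def2-TZVP//B3LYP-D3(BJ)/def2-SVP in the gas phase. Next we enter a -29.6 kcal/mol reaction energy in electronic energy between the separate, relaxed molecules of the two sides at ωB97X-D/def2-SVP//B3LYP-D3(BJ)/def2-SVP in the gas phase. The column ends with a -26.1 kcal/mol reaction energy in electronic energy between the separate, relaxed molecules of the two sides at ωB97M-V/def2-TZVP//B3LYP-D3(BJ)/def2-SVP in the gas phase.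

How does each barrier stand against that of the geometry's own level? Going from B3LYP-D3(BJ)/def2-SVP to M06-2X/6-31G(d)//B3LYP-D3(BJ)/def2-SVP, in electronic energy in the gas phase, raises the barrier, counted from the separated molecules, by 1.9 kcal/mol. Going from B3LYP-D3(BJ)/def2-SVP to M06-2X/6-311+G(d,p)//B3LYP-D3(BJ)/def2-SVP, in electronic energy in the gas phase, raises the barrier, counted from the separated molecules, by 3.9 kcal/mol. Going from B3LYP-D3(BJ)/def2-SVP to PBE0-D3(BJ)/def2-TZVP//B3LYP-D3(BJ)/def2-SVP, in electronic energy in the gas phase, moves the barrier, counted from the separated molecules, by 0.6 kcal/mol, which counts as about the same. Going from B3LYP-D3(BJ)/def2-SVP to ωB97X-D/def2-SVP//B3LYP-D3(BJ)/def2-SVP, in electronic energy in the gas phase, raises the barrier, counted from the separated molecules, by 4.0 kcal/mol. Going from B3LYP-D3(BJ)/def2-SVP to ωB97M-V/def2-TZVP//B3LYP-D3(BJ)/def2-SVP, in electronic energy in the gas phase, raises the barrier, counted from the separated molecules, by 6.3 kcal/mol.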